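`COC(=O)[N:9]=[N+:3]=[N-:7].C=CC[CH:4]=[CH2:2]`

The ring in which the bonds change has five atoms, N9, N3 and N7 from one molecule and C2 and C4 from the other, as drawn in `COC(=O)[N:9]=[N+:3]=[N-:7].C=CC[CH:4]=[CH2:2]>>C=CC[C@@H:4]1[N:7]=[N:3][N:9](C(=O)OC)[CH2:2]1`. One molecule is methyl azidoformate, a chain of three nitrogens. A carbonyl carbon bearing a methoxy group sits on N9. N9 is double-bonded to N3, which carries a formal positive charge. N3 is double-bonded in turn to N7, which carries a formal negative charge and ends the chain. The other molecule is a five-carbon chain with a double bond at each end. The double bond that reacts is C2-C4. C2 is a methylene end with two hydrogens. C4 has one hydrogen and the rest of the chain, a methylene group joined to a vinyl end. N9-C2 forms as a new bond, and N7-C4 forms as a new bond. C2-C4 drops to a single bond, and N9-N3 drops to a single bond. The new ring has a nitrogen-nitrogen double bond, the ester group on N9, a ring methylene at C2 and the side chain on C4.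

For this reaction's class there is a card (a summary in numbers, counted over reactions of one class), made from 33 reactions that we computed ourselves; as drawn, each is a 1,3-dipolar cycloaddition of an azide to an alkene; without exception they pair an azide with a monosubstituted alkene; where a reaction has more than one path, the card counts the one that bonds the substituted carbon of the alkene to the terminal nitrogen of the azide. Measured from the separated molecules, every barrier here is an electronic energy at ωB97M-V/def2-TZVP//B3LYP-D3(BJ)/def2-SVP in the gas phase. On the card the middle eight tenths of the barriers run from 16.0 kcal/mol to 23.8 kcal/mol, around a median of 18.4 kcal/mol. As an estimate for a member left out, the median of the others has a mean absolute error of 2.7 kcal/mol; for 45% of the members it lies within two kcal/mol. Estimated from the other members alone, this reaction's barrier is 18.4 kcal/mol. Calculated, this reaction's barrier is 19.9 kcal/mol. Held against the range that eight in ten of the card's barriers fill, this barrier lies inside it. Estimate and calculation lie 1.5 kcal/mol apart, the estimate too low; on the mean the card errs by 2.7 kcal/mol, so this miss is the smaller. At the saddle point, eight of ten of the card's reactions show N9-C2 at 2.03 Å to 2.17 Å; estimate 2.11 Å, calculation 2.17 Å; eight of ten of the card's reactions show N7-C4 at 2.13 Å to 2.25 Å; estimate 2.20 Å, calculation 2.16 Å. To within 0.03 Å the calculation has the two forming bonds equally long, whereas the estimate makes N7-C4 the longer.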